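Looking at `N#CC[C:1](CC#N)=[S+:9][O-:4].c1coc(C[C:2]#[CH:5])n1>>N#CC[C:1]1(CC#N)[S:9][O:4][C:2](Cc2ncco2)=[CH:5]1`, which bonds have to be made and broken, and what should I allow for on the barrier of a step like this?

Two bonds have to be made, C1-C5 and O4-C2, and the two drawn bonds that change are C1-S9, which drops to a single bond, and C5-C2, which goes from a triple bond to a double bond. The step drawn here, read from left to right, is a 1,3-dipolar cycloaddition of a sulfine (a thiocarbonyl oxide) to an alkyne.

Start with the sulfine. C1 is its carbon, and it carries two cyanomethyl groups, each a methylene group joined to a cyano group. C1 is doubly bonded to S9, which carries a formal positive charge. S9 is singly bonded to O4, which carries a formal negative charge, and S9-O4 is drawn as a single bond on both sides of the arrow. The chain C1, S9, O4 is the dipole, with C1 and O4 at its two ends.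

Now the alkyne. It is terminal: C5 bears one hydrogen, and C2 bears a methylene group. That methylene group joins C2 to an oxazole ring, a five-membered ring with one oxygen and one nitrogen, at the ring carbon standing between those two atoms. C1 meets C5, the alkyne end with the hydrogen, and O4 meets C2, the end with the methylene group.

The product holds a new five-membered ring of C1, S9, O4, C2 and C5, and S9 and O4 are neutral as drawn. C1 now bears S9, C5 and both cyanomethyl groups, C5 bears its hydrogen, and C2 bears O4 and the methylene group, with C5-C2 as the double bond of the ring.

Counted from the separated molecules: electronic energies, gas phase, geometries from B3LYP-D3(BJ)/def2-SVP throughout. Between M06-2X/def2-TZVP and ωB97M-V/def2-TZVP this step's barrier moves by -0.9 kcal/mol: from 18.4 kcal/mol to 17.5 kcal/mol. For that change the class's median is -0.5 kcal/mol over 511 steps computed alike; eight of ten lie between -1.1 kcal/mol and +0.2 kcal/mol; this step lies inside that span. A small median move, -0.5 kcal/mol: on a next step of this class computed alike allow for 0.7 kcal/mol around the barrier at M06-2X/def2-TZVP with the median added: so near the sum came to the barrier at ωB97M-V/def2-TZVP in eight of ten or more of these steps. For this step the sum is 17.9 kcal/mol and the barrier at ωB97M-V/def2-TZVP 17.5 kcal/mol: 0.4 kcal/mol apart, within the allowance.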